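On seeing the structures, the forecaster thought of a chain of three nitrogens closing onto a carbon-carbon triple bond: `CN(C)C(=O)[N-:9]/[N+:8](C)=[N:3]/C.Cl[C:2]#[CH:6]>>CN(C)C(=O)[N:9]1[N:8](C)[N:3](C)[CH:6]=[C:2]1Cl`.

The step drawn here, read from left to right, is a 1,3-dipolar cycloaddition of an azimine to an alkyne.

What stands on each atom? Partner A is `C/[N:3]=[N+:8](\C)[N-:9]C(=O)N(C)C`, which bears N3, N8 and N9, and partner B is `[CH:6]#[C:2]Cl`, which bears C2 and C6. In partner A the middle atom N8 carries a methyl group and the formal positive charge. N9 carries the formal negative charge and the dimethylcarbamoyl group, and N3 carries the other methyl group. In partner B, C2 bears the chlorine and C6 bears the hydrogen. Two bonds form, N3-C6 and N9-C2, and the product is a five-membered ring of three nitrogens and two carbons.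

What should the step look like from the structures alone? The forecaster reasoned that two new sigma bonds would outweigh the pi bonds they replace, and that such a strongly exothermic step should have an early transition state. It expected both forming bonds to be still long there.

How should the two forming bonds compare? The forecaster thought that N3 would act as a nucleophile toward the terminal carbon C6. It expected N9-C2 to be slightly longer than N3-C6, slowed by the chlorine on C2 and the acyl group on N9.

How high should the barrier be? The forecaster judged the azimine a reactive, high-energy dipole and mistakenly took it to have no deactivated end (the dimethylcarbamoyl group in fact stabilises the negative charge on N9). It expected a moderate barrier from that.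

What lies between the two sides in the calculation? The path runs in one stage, through a saddle point with a single imaginary frequency of 368i cm-1. Of the stretching of the two forming bonds in the imaginary mode, N3-C6 makes up 55%, and of the stretching of the two forming bonds in the imaginary mode, N9-C2 makes up 45%.

How long are the forming bonds at that point? The optimised structure has N3-C6 at 2.07 Å at the transition state. The forecast of 2.22 Å for N3-C6 was 0.15 Å too long, which counts as a hit. Across the ring, the same structure shows N9-C2 at 2.25 Å. The forecast of 2.38 Å for N9-C2 was 0.13 Å too long, which counts as a hit. The finished ring has N3-C6 at 1.41 Å at the product end of the path and N9-C2 at 1.42 Å.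

By bond order is meant the Wiberg bond order in the IAO basis, by charge the IAO charge, at B3LYP-D3(BJ)/def2-SVP. How far have the bonds come at the saddle point? The two forming bonds show N3-C6 with a bond order of 0.37 at the transition state and N9-C2 with a bond order of 0.27. The bonds among the reacting atoms of each partner show C6-C2 with a bond order of 2.43, N3-N8 with a bond order of 1.34 and N8-N9 with a bond order of 1.27. The saddle point has a synchronicity of 0.87 at the transition state. On average the two forming bonds stand at 30% of their change in bond order at the transition state. The blind forecast that the transition state would be early holds: the transition state is early.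

How much charge crosses between the partners at that point? Partner A has given up 0.07 e of charge at the transition state, and partner B has taken up 0.07 e of charge at the transition state. Which orbital pair stands closer? The gap from the HOMO of partner A to the LUMO of partner B at B3LYP-D3(BJ)/def2-SVP, 6.9 eV, is larger than the gap from the HOMO of partner B to the LUMO of partner A at B3LYP-D3(BJ)/def2-SVP, 5.8 eV.

What does the climb cost? What follows is electronic energy at ωB97M-V/def2-TZVP on geometries from B3LYP-D3(BJ)/def2-SVP in the gas phase wherever nothing else is named, with each barrier counted from the separated molecules. For the bending of the partners into their saddle-point shapes, the electronic distortion energy of partner B at B3LYP-D3(BJ)/def2-SVP in the gas phase, 13.2 kcal/mol, is larger than that of partner A, 8.6 kcal/mol. Once bent, the partners meet with an electronic interaction energy of -13.3 kcal/mol between the two distorted partners at the transition state at B3LYP-D3(BJ)/def2-SVP in the gas phase. Over the whole step there is a reaction energy in electronic energy between the separate, relaxed molecules of the two sides at ωB97M-V/def2-TZVP//B3LYP-D3(BJ)/def2-SVP in the gas phase that comes to -62.8 kcal/mol.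

Now the height of the saddle point. Keeping the structures of the saddle point and of the minima on both sides as B3LYP-D3(BJ)/def2-SVP gave them, the barrier in electronic energy above the separated molecules in the gas phase is 8.4 kcal/mol at B3LYP-D3(BJ)/def2-SVP, 13.4 kcal/mol at B3LYP-D3(BJ)/def2-TZVP, 14.7 kcal/mol at ωB97X-D/6-311+G(d,p), 17.3 kcal/mol at ωB97X-D/def2-TZVP and 14.9 kcal/mol at ωB97M-V/def2-TZVP. The blind forecast of 14.0 kcal/mol for the barrier in electronic energy above the separated molecules at ωB97M-V/def2-TZVP//B3LYP-D3(BJ)/def2-SVP in the gas phase was 0.9 kcal/mol too low, which counts as a hit.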